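How far along its path does the saddle point of this step lie, and where does that place the step among its like? At the reactant end of the path, before any bond has started to change, both molecules are still intact. The reaction as drawn is `C[C:6](C)=[O+:5][O-:4].CC[OH:7]>>CC[O:7][C:6](C)(C)[O:5][OH:4]`. The step drawn here, read from left to right, is a gas-phase addition of the O-H bond of a single water or alcohol molecule across a carbonyl oxide. The carbonyl oxide is `C[C:6](C)=[O+:5][O-:4]`, and the alcohol is ethanol, `CC[OH:7]`. In the carbonyl oxide, C6 carries two methyl groups and is drawn double-bonded to O5. Its three neighbours are the two methyl carbons and O5, and it bears no hydrogen. O5 holds the formal positive charge and is singly bonded to O4. O4 is the terminal oxygen: it holds the formal negative charge and has O5 as its one neighbour. In ethanol, O7 carries the ethyl group and the hydrogen H7, and the methylene end of the ethyl group is the carbon bonded to O7.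

Now read across to the product, `CC[O:7][C:6](C)(C)[O:5][OH:4]`. C6-O7 forms, joining the oxygen of the alcohol to the carbon of the carbonyl oxide. O7-H7 breaks and O4-H7 forms, which carries H7 from O7 over to the terminal oxygen. Two bonds form and one breaks, all in the same step. C6-O5 drops to a single bond as drawn, and the oxygen-oxygen bond is drawn single on both sides. The formal charges on O5 and O4 are gone, and the product is drawn neutral at every atom. C6 now has four neighbours: the two methyl carbons, O5 and O7. It therefore bears two methyl groups, the ethoxy group and a hydroperoxide group, whose chain runs from O5 through O4 to H7. O7 now stands between the ethyl group and C6. The two methyl groups on C6 and the ethyl group on O7 appear unchanged on both sides of the reaction, and C6 is the one carbon among the named atoms.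

At B3LYP-D3(BJ)/def2-SVP in the gas phase: electronic energies, counted from the complex of the two partners; a bond's progress is the share made of its change in Wiberg bond order between the path's two ends. The barrier comes to 8.8 kcal/mol, the reaction energy to -26.6 kcal/mol. At the saddle point C6-O7 measures 2.02 Å (bond order 0.32), O4-H7 measures 1.42 Å (bond order 0.30) and O7-H7 measures 1.09 Å (bond order 0.58). There the three forming and breaking bonds have come 27% of their way on the mean; in its class, 79 steps computed alike, the median is 27% and eight of ten lie between 20% and 32%: this step lies inside that span. Cut in two at their median reaction energy, -31.0 kcal/mol, these steps part so: the more downhill half has its saddle points at a median of 23%, the other half at 29%: in this class the bonds have come less far at the saddle points of the more downhill steps; this step is of the less downhill half. Its class beside two others computed alike, in the order of their median reaction energies; each gives that median and the median of how far the bonds have come at the saddle points: a retro-Diels-Alder loss of carbon dioxide from the bicyclic adduct of a 2-pyrone and an alkyne, 372 steps: -53.4 kcal/mol, 39%; this step's class, 79 steps: -31.0 kcal/mol, 27%; an uncatalysed transfer of two hydrogens from an alcohol to a carbonyl group, 133 steps: +6.0 kcal/mol, 51%. Within 7 points of the median of this step's class: there lie eight of ten or more of its steps, and so much a next step of the class has to allow for; less far the more downhill that next step is.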